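`C([C@H]1C[C@H](n2c3nc(nc(OC)c3nn2)NC(c2ccc(cc2)-[c:9]2[n:11][n:5][c:3](C)[n:1][n:2]2)=O)[C@@H](O)[C@H]1O)O.C1C[CH:7]=[CH:4]1`

What are the barrier and the lengths of C9-C7 and C3-C4 in the transition state for the step `C([C@H]1C[C@H](n2c3nc(nc(OC)c3nn2)NC(c2ccc(cc2)-[c:9]2[n:11][n:5][c:3](C)[n:1][n:2]2)=O)[C@@H](O)[C@H]1O)O.C1C[CH:7]=[CH:4]1>>c1(OC)c2c(n([C@H]3C[C@H](CO)[C@@H]([C@@H]3O)O)nn2)nc(n1)NC(=O)c1ccc(cc1)[C@:9]12[N:11]=[N:5][C@:3](C)([C@H:4]3CC[C@H:7]31)[N:1]=[N:2]2`?

The forecaster's first thought was that the electron-poor tetrazine ring should act as the diene through C3 and C9, and that the alkene of the cyclobutene should be its partner. It reasoned that both new carbon-carbon bonds should form in a single step. The forecaster judged the cyclobutene a moderately activated partner. It reasoned that pyramidalising C4 and C7 would relieve part of the tension of the ring. It expected the cyclobutene to be much less reactive than a trans-cyclooctene or a cyclopropene. The forecaster reasoned that the tetrazine would have no strong activation, with only a weakly donating methyl group and a mildly withdrawing aryl group. It expected a substituent on each ring carbon to add some further cost. It thought the associated partners would be stabilised by dispersion and stacking. The forecaster concluded that a barrier counted from those partners should be higher than one counted from separated partners.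

For the lengths, the forecaster reasoned that a symmetric alkene would leave any asynchrony to the tetrazine. It expected pyramidalising C9 to cost conjugation between the aryl ring and the tetrazine, and it judged the aryl group larger than the methyl group. The forecaster concluded that C3-C4 should be a little shorter than C9-C7. It expected the difference to be small because the mild withdrawal of the aryl group should partly offset it.

The six-membered tetrazine ring of the substrate holds C9, N11, N5, C3, N1 and N2. C9 bears the aryl ring and C3 the methyl group. C4 and C7 are the doubly bonded carbons of the four-membered ring of the cyclobutene. In the product C9 is bonded to C7 and C3 to C4, and N11-N5 and N1-N2 are drawn as double bonds. C7-C4 becomes single, as do C9-N11, C9-N2, N5-C3 and C3-N1.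

As drawn, the step is a cycloaddition of an alkene to a tetrazine, as far as the bicycle that still holds nitrogen.

OrbMol v2 (a neural network potential) gave coordinates and energies. The potential stands in for ωB97M-V with def2-TZVPD. A small network taught on like steps at the potential's target DFT level corrected geometries and energies alike.

Throughout, the measure is gas-phase electronic energy, from the partners' complex.

The step has a -23.5 kcal/mol reaction energy from the first minimum to the last. For the climb, the computation yields an activation barrier of 14.8 kcal/mol. The blind forecast of 19.0 kcal/mol for the barrier turned out 4.2 kcal/mol too high. Only one starting conformer and arrangement of the partners was followed.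

The bonds themselves come next. The charges and the Wiberg bond orders come from GFN2-xTB. The two new carbon-carbon bonds carry a bond order of 0.27 for C9-C7 in the transition state and a bond order of 0.31 for C3-C4. The alkene bond of the cyclobutene has a bond order of 1.52 for C7-C4. Around C9 the ring shows a bond order of 1.23 for C9-N11 and a bond order of 1.24 for C9-N2. Around C3 it shows a bond order of 1.22 for N5-C3 and a bond order of 1.23 for C3-N1. The two nitrogen-nitrogen bonds have a bond order of 1.55 for N11-N5 and a bond order of 1.54 for N1-N2.

The optimised structure of the adduct has a C9-C7 length of 1.55 Å at the path's product end and C3-C4 at 1.54 Å at the product end. Next comes C9-C7 at 2.19 Å at the transition state. The guess of 2.27 Å for C9-C7 proved 0.08 Å too long. The other new bond stands at C3-C4 at 2.12 Å in the transition structure. The forecast of 2.20 Å for C3-C4 proved 0.08 Å too long.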